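`Fc1c(F)c(F)c(-[c:9]2[n:4][n:1][n:6](-c3ccccc3)[n:8]2)c(F)c1F`

C9-N4 and N6-N1 are the two bonds that have to break in `Fc1c(F)c(F)c(-[c:9]2[n:4][n:1][n:6](-c3ccccc3)[n:8]2)c(F)c1F>>Fc1c(F)c(F)c([C:9]#[N+:8][N-:6]c2ccccc2)c(F)c1F.[N:4]#[N:1]`.

As drawn, from left to right, this step is a loss of dinitrogen from a 2,5-disubstituted tetrazole to a nitrile imine.

What is the reactant? It holds a five-membered ring of one carbon atom and four nitrogen atoms. Going round that ring from its carbon, the atoms run C9, N4, N1, N6, N8 and back to C9. As drawn, the reactant carries no formal charge on any atom.

Which atoms leave? N4 and N1 are neighbours in the ring. C9-N4 joins N4 to the carbon, and N6-N1 joins N1 to the nitrogen that bears the phenyl group. With these two bonds broken, N4 and N1 depart as one molecule of dinitrogen, the diatomic product, in which N1-N4 is drawn as a triple bond.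

What stays behind? C9, N8 and N6 remain as an open chain of three atoms, with N8 in the middle, attached to both of the others. In this product C9-N8 is drawn as a triple bond. N8 carries a formal positive charge and N6 a formal negative charge, and the two charges cancel, leaving the product neutral overall.

Does a bond arise between atoms that were apart in the reactant? The drawn structures show none. C9-N8 and N1-N4 are both ring bonds of the reactant, and each ends as a triple bond as drawn. The step therefore counts two breaking bonds, two bonds of changing order and no new connection between atoms.

What do the reacting atoms bear? C9 carries a pentafluorophenyl group through a carbon-carbon single bond. This is a six-membered ring of carbon atoms with fluorine on all five of the carbons that are free to hold it, including both carbons next to the point of attachment. N6 carries a phenyl group with no substituent on it. N4, N1 and N8 carry no group at all. Both groups stay on their atoms through the step, the pentafluorophenyl group on C9 at one end of the chain and the phenyl group on N6 at the other.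

A bond's progress is the share made of its change in Wiberg bond order from end to end of the path; the energies, electronic, in the gas phase, at B3LYP-D3(BJ)/def2-SVP, count from the minimum at the reactant end of the path.

37.5 kcal/mol up to the saddle point, +15.3 kcal/mol from end to end of the path.

At the saddle point C9-N4 measures 1.77 Å (bond order 0.54) and N6-N1 measures 2.23 Å (bond order 0.28).

On the mean the two breaking bonds have come 69% of their way at the saddle point; the 74 steps of its class computed alike show a median of 68%, eight of ten between 67% and 71%: this step lies inside that span.

Cut in two at their median reaction energy, +20.4 kcal/mol, these steps stand so: the less uphill half has its saddle points at a median of 68%, the other half at 69%: within a point of each other: in this class the two halves do not part; this step is of the less uphill half.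

Three classes, computed alike and ordered by their median reaction energies, each with that median and, behind it, the median of how far the bonds have come at its saddle points: 273 steps of the kind a 1,3-dipolar cycloaddition of a nitrile imine to an alkene: -56.0 kcal/mol, 23%; 174 steps of the kind a 6 pi electrocyclic ring closure: -22.7 kcal/mol, 40%; this step's own class, 74 steps: +20.4 kcal/mol, 68%.

On a next step of this step's class allow for 3 points to either side of the class's median: eight of ten or more of its steps lie within that.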